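Look first at what the forecaster had in front of it: the structures, the bonds that change, the level, the medium and the question put to it. It had no energy from the calculation, no length, no bond order and no charge. You start from the same place. Here is the reaction as drawn: `Fc1ccc([N:3]=[N+:5]=[N-:6])cc1.CCO[C:1](C)=[CH2:9]>>CCO[C@:1]1(C)[N:3](c2ccc(F)cc2)[N:5]=[N:6][CH2:9]1`.

As drawn, from left to right, this step is a 1,3-dipolar cycloaddition of an azide to an alkene.

Partner A is `[N-:6]=[N+:5]=[N:3]c1ccc(F)cc1`, which bears N3, N5 and N6, and partner B is `[CH2:9]=[C:1](C)OCC`, which bears C1 and C9.

What can you read straight off the drawing? On the alkene, C1 carries an ethoxy group and a methyl group, while C9 carries two hydrogens. On the azide, N3 carries the fluorinated aryl ring and N6 is the terminal nitrogen. Two bonds form, N3-C1 and N6-C9, and a ring of five atoms closes. The double bond C1-C9 drops to a single bond, and so does N3-N5.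

What would somebody make of that with no computer at hand? The forecaster reasoned that partner B was a polarized nucleophilic alkene with its electron density on C9. It expected N6 to be the modest electrophile that receives this density. The forecaster argued that N6-C9 should be short and developed, where overlap and charge transfer would concentrate. It reasoned that N3-C1 should stay long, with partial positive charge gathering at C1. It guessed a length for each of the two forming bonds. The forecaster concluded that one developed bond and one long bond would add up to a central transition state.

And the barrier? The forecaster expected the ethoxy group to lower it through its donor character. It expected the methyl group on C1 to add a mild cost that would leave this help in place. It guessed a figure for the enthalpy barrier above the complex of the two partners.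

Now turn to the calculation. What kind of path connects the two ends? The path runs in one stage, with a single imaginary frequency of 323i cm-1 at the saddle point.

Take the bond at C1 to begin with: the optimised structure has N3-C1 measuring 2.31 Å at the transition state. The forecast of 2.45 Å for N3-C1 is 0.14 Å longer than the calculated value and counts as a hit.

Then look at the bond at C9, where the computed structure has N6-C9 measuring 2.03 Å. The forecast of 2.05 Å for N6-C9 is 0.02 Å longer than the calculated value and counts as a hit.

For scale, the finished ring has N3-C1 measuring 1.47 Å at the product end of the path and N6-C9 measuring 1.47 Å.

Next comes a measure of bonding: the bond orders are of Wiberg's kind, in the IAO basis and the charges are IAO charges, at B3LYP-D3(BJ)/def2-SVP. At the saddle point you find an N3-C1 bond order of 0.21 at the transition state and an N6-C9 bond order of 0.45. How far is that along the road? N3-C1 has covered 23% of the way to its product bond order, and N6-C9 has covered 44% of the way to its product bond order. For the pair, the two forming bonds have made 34% of their change in bond order on average. The blind forecast that the transition state would be central does not hold: the saddle point is early.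

What about the bonds already present in the partners? The computed structure carries a C1-C9 bond order of 1.42 at the transition state, an N3-N5 bond order of 1.39 and an N6-N5 bond order of 2.00. Along the path N6-C9 changes before N3-C1. In the motion across the saddle point, N6-C9 makes up 76% of the stretching of the two forming bonds in the imaginary mode.

Does charge pass between the partners on the way up? Partner A has taken up 0.23 e of charge at the transition state, and partner B has given up 0.23 e of charge at the transition state.

Now for the energies, with the convention first: unless something else is named, an energy here is an enthalpy at ωB97M-V/def2-TZVP on geometries from B3LYP-D3(BJ)/def2-SVP in the gas phase and a barrier is counted from the complex of the two partners. What does it cost to bend the two molecules into their saddle-point shapes? The electronic distortion energy of partner A at B3LYP-D3(BJ)/def2-SVP in the gas phase, 25.8 kcal/mol, is larger than that of partner B, 9.6 kcal/mol. Then comes an electronic interaction energy of -22.6 kcal/mol between the two distorted partners at the transition state at B3LYP-D3(BJ)/def2-SVP in the gas phase.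

The step as a whole carries a reaction energy that comes to -24.2 kcal/mol between the minima at the two ends of the path, in enthalpy at ωB97M-V/def2-TZVP//B3LYP-D3(BJ)/def2-SVP in the gas phase.

That leaves the barrier above the complex. Go through the methods one at a time. Level after level on the same structures (the saddle point and the minima on both sides, from B3LYP-D3(BJ)/def2-SVP), the barrier in enthalpy above the complex of the two partners in the gas phase reads 17.2 kcal/mol at B3LYP-D3(BJ)/def2-SVP, 15.2 kcal/mol at B3LYP-D3(BJ)/6-31G(d), 24.6 kcal/mol at M06-2X/def2-TZVP, 24.0 kcal/mol at ωB97X-D/def2-TZVP and 22.7 kcal/mol at ωB97M-V/def2-TZVP. The blind forecast of 20.0 kcal/mol for the barrier in enthalpy above the complex of the two partners at ωB97M-V/def2-TZVP//B3LYP-D3(BJ)/def2-SVP in the gas phase lies 2.7 kcal/mol under the calculated value.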